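What happens at the atoms of this step, and which bonds does it change?

Start with the groups at the reacting atoms, as the drawing gives them: `C[N+:9](=[CH2:7])[CH-:8]/[CH:2]=[C:3](/c1c(F)c(F)c(F)c(F)c1F)[CH3:5]>>C[N:9]([CH3:7])/[CH:8]=[CH:2]\[C:3](c1c(F)c(F)c(F)c(F)c1F)=[CH2:5]`.

The step drawn here, read from left to right, is a [1,6] shift of hydrogen from a methyl group, cis to the dipole on the far carbon of the vinyl group, to the methylene end of a vinyl azomethine ylide, giving an N-methyl-1-aminodiene.

On the left, the hydrogen H5 sits on the methyl carbon C5, and the neighbouring carbon C3 bears a pentafluorophenyl ring. The carbon that receives H5 is C7, a methylene carbon double-bonded to N9. That nitrogen carries the formal positive charge and a methyl group of its own, and the formal negative charge is drawn on C8, the carbon joining N9 to the vinyl group. The reactant is one neutral molecule that holds both of these formal charges.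

On the right stands one molecule with no formal charges at all. C7 is now a methyl group, the second on N9, and C5 is now a terminal methylene carbon on C3.

The new bond is H5-C7, and the bond that is gone is H5-C5. The drawing also redistributes the bonds along the chain between these two ends. C5-C3 rises to a double bond, C3-C2 drops to a single bond, C2-C8 rises to a double bond, and N9-C7 drops to a single bond. Across C2-C8, the product is drawn with N9 and C3 cis to each other.

A reaction energy here is the product side's energy less the reactant side's, taken between the reactant and the product, each at its lowest located minimum; energies, geometries and harmonic frequencies alike come from B3LYP-D3(BJ)/def2-SVP, gas phase; throughout this class one molecule becomes another; each species counts as an ideal gas at 1 atm, 298.15 K; what is called the entropy term is minus the temperature times the change of entropy: plus where entropy is lost, minus where it is gained.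

The correction of this step is +0.3 kcal/mol: its reaction energy is -16.6 kcal/mol in electronic energy and -16.3 kcal/mol in free energy.

Taking every class together, over 17,607 computed steps in which one molecule becomes another, none larger than 26 non-hydrogen atoms, the middle one of the corrections is +0.1 kcal/mol; four in five stay between -1.6 kcal/mol and +3.1 kcal/mol; for any such step of a class not counted here the rule by the count of molecules lets the electronic reaction energy stand as the estimate; margin 3.0 kcal/mol.

For the 127 steps counted in this class alone the correction has a median of +1.4 kcal/mol and spans +0.3 kcal/mol to +2.5 kcal/mol in four cases of five; this step lies at the lower end of that range.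

On a further step of the class the estimate of the reaction energy in free energy is its electronic reaction energy plus 1.4 kcal/mol, with a margin of 1.1 kcal/mol (how far that range reaches from its median: at least four in five of the counted steps stay within that margin); neither margin says how accurate a reaction energy is at this level: each measures the spread of the correction; this class's margin exceeds half of its median correction (1.1 kcal/mol against 1.4 kcal/mol): four in five counted steps are corrected the same way, by anything from +0.3 kcal/mol to +2.5 kcal/mol, so the class's rule gives the sign rather than the amount.

Here the rule by the count of molecules leaves -16.6 kcal/mol as it stands, and the calculation gives -16.3 kcal/mol: a gap of 0.3 kcal/mol, inside that rule's margin of 3.0 kcal/mol.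

By the class's median, -16.6 kcal/mol plus 1.4 kcal/mol, the estimate for this step is -15.2 kcal/mol: a gap of 1.1 kcal/mol to the computed -16.3 kcal/mol, inside the class's margin of 1.1 kcal/mol; on this step the rule by the count of molecules is the closer of the two.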